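Start with the groups at the reacting atoms, as drawn in `Fc1ccc([N:1]=[N+:6]=[N-:9])cc1.CS[C:3]#[C:7]C>>CS[c:3]1[n:9][n:6][n:1](-c2ccc(F)cc2)[c:7]1C`. The step drawn here, read from left to right, is a 1,3-dipolar cycloaddition of an azide to an alkyne.

The azide `[N-:9]=[N+:6]=[N:1]c1ccc(F)cc1` is an aryl azide: N1 carries a phenyl ring with a fluorine para to the nitrogen, and the azide chain runs N1, N6, N9. As drawn, N6 has the formal plus charge and N9 the formal minus charge. N9 is the terminal atom and bears no group. The alkyne `C[C:7]#[C:3]SC` is internal, with a methylthio group on C3, its sulfur bonded straight to that carbon, and a methyl group on C7. Neither alkyne carbon carries a hydrogen.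

Two bonds form in this step. N1-C7 joins the aryl-bearing nitrogen to the methyl-bearing carbon, and N9-C3 joins the terminal nitrogen to the sulfur-bearing carbon. Three other bonds change order and stay in place: C7-C3 is a triple bond in the alkyne and a ring bond in the product, and N1-N6 and N6-N9 are double bonds in the azide and aromatic ring bonds in the product. The two reactants combine into one product, and no atom is lost.

The product `CS[c:3]1[n:9][n:6][n:1](-c2ccc(F)cc2)[c:7]1C` is a triazole, with a new five-membered ring of three nitrogens and two carbons. C3 now bears N9 as well as its methylthio group, C7 bears N1 as well as its methyl group, and N1 holds its aryl ring along with C7 and N6.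

Geometries from B3LYP-D3(BJ)/def2-SVP; on them electronic energies in the gas phase, barriers from the separated molecules. This step's barrier is 14.5 kcal/mol at B3LYP-D3(BJ)/def2-SVP and 17.7 kcal/mol at B3LYP-D3(BJ)/def2-TZVP: it moves by +3.2 kcal/mol. Of its class 132 steps are computed alike: for them that move has a median of +3.6 kcal/mol, and eight of ten lie between +3.0 kcal/mol and +4.9 kcal/mol: this step lies inside that span. What to allow for on a next step of this class computed alike: 1.3 kcal/mol around the barrier at B3LYP-D3(BJ)/def2-SVP with the class's median added, as in eight of ten or more of these steps. This step's own sum, 18.1 kcal/mol, misses its barrier at B3LYP-D3(BJ)/def2-TZVP by 0.4 kcal/mol: within the allowance; with nothing added the two barriers lie 3.2 kcal/mol apart; this step is itself among the 132 steps counted.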